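`N#CC[N:5]=[N+:1]=[N-:8].C[C:6](C)=[CH2:9]`

Start with the drawings. The azide `N#CC[N:5]=[N+:1]=[N-:8]` carries a cyanomethyl group on N5, and N8 is its terminal nitrogen. The alkene partner has a bare methylene end, C9, and a substituted end, C6. In `[CH2:9]=[C:6](C)C` C6 bears two methyl groups. In `[CH2:9]=[C:6](C)NC(C)=O` C6 bears one methyl group and one acetamido group. That is the one change, and it sits directly on an atom that gains a bond. N5-C9 forms and N8-C6 forms. The product of the methyl member, `CC1(C)CN(CC#N)N=N1`, has a five-membered ring, and the acetamido member's product `CC(=O)N[C@]1(C)CN(CC#N)N=N1` has one too.

What should the change on C6 do? The forecaster reasoned that the acetamido group would be a much stronger donor than a methyl group. The forecaster expected the amide nitrogen lone pair to push electron density onto C9 and make the alkene more nucleophilic. It reasoned that pairing C9 with N5 would spend part of that advantage, and it thought a somewhat larger group at C6 would pull slightly the other way. The forecaster concluded that the acetamido alkene would have the lower barrier, and it guessed a definite size for the gap.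

What follows is electronic energy at ωB97M-V/def2-TZVP on geometries from B3LYP-D3(BJ)/def2-SVP in the gas phase wherever nothing else is named, with each barrier counted from the separated molecules. On the direction of the effect, the blind forecast that the acetamido member would have the lower barrier holds: the barrier in electronic energy above the separated molecules at ωB97M-V/def2-TZVP//B3LYP-D3(BJ)/def2-SVP in the gas phase for the methyl member, 19.4 kcal/mol, is higher than that for the acetamido member, 17.4 kcal/mol. The blind forecast of 2.0 kcal/mol for the gap by which the acetamido member would lie below the other, both barriers taken in electronic energy above the separated molecules at ωB97M-V/def2-TZVP//B3LYP-D3(BJ)/def2-SVP in the gas phase, came out exactly right, which counts as a hit. For the change on C6 itself, the barrier in electronic energy above the separated molecules at ωB97M-V/def2-TZVP//B3LYP-D3(BJ)/def2-SVP in the gas phase of the acetamido member lies 2.0 kcal/mol below that of the methyl member.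

Now each transition state, one bond at a time. The group sits on C6. The bond to ask about next is N8-C6. By bond order is meant the Wiberg bond order in the IAO basis, at B3LYP-D3(BJ)/def2-SVP. At that bond, the two members are about the same in the N8-C6 distance and the share of its change in bond order that N8-C6 has made, all at the transition state.

The other forming bond is N5-C9, at the methylene end. N5-C9 at the transition state of the acetamido member, 2.10 Å, is shorter than that bond at the transition state of the methyl member, 2.19 Å. In terms of bond order, the share of its change in bond order that N5-C9 has made at the transition state of the acetamido member, 38%, is larger than that at the transition state of the methyl member, 32%.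

Now the two forming bonds inside each member. For the methyl member, N5-C9 at the transition state of the methyl member, 2.19 Å, and N8-C6, 2.18 Å, are about the same. For the acetamido member, N5-C9 at the transition state of the acetamido member, 2.10 Å, is shorter than N8-C6, 2.21 Å. On the position along the path, the transition state is early in both members.

Where the step ends, the reaction energy in electronic energy between the separate, relaxed molecules of the two sides at ωB97M-V/def2-TZVP//B3LYP-D3(BJ)/def2-SVP in the gas phase for the methyl member, -35.1 kcal/mol, and that for the acetamido member, -35.5 kcal/mol, are about the same. Seen from the method of the geometries, the barrier in electronic energy above the separated molecules at B3LYP-D3(BJ)/def2-SVP in the gas phase for the acetamido member, 11.4 kcal/mol, is lower than that for the methyl member, 13.2 kcal/mol.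

Does the N5-C9 distance at the transition state go along with the barrier in this pair?

In this pair the lower barrier in electronic energy above the separated molecules at ωB97M-V/def2-TZVP//B3LYP-D3(BJ)/def2-SVP in the gas phase goes with the shorter N5-C9 distance at the transition state.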